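Two bonds to make in `C/[N:3]=[N+:2](\C)[N-:4]C.c1coc([C:1]#[CH:5])c1>>C[N:3]1[N:2](C)[N:4](C)[C:1](c2ccco2)=[CH:5]1`: N3-C5 and N4-C1. Nothing breaks outright. N3-N2 drops to a single bond, and C5-C1 drops from triple to double. N2-N4 is drawn single on both sides, so it gets no word of change from me.

Reading the left side: the azimine is a chain of three nitrogens, N3, N2 and N4, each carrying a methyl group. N3 has the double bond to N2, N2 has the formal plus charge, and N4 has the formal minus charge. The alkyne has two different ends: C5 is the terminal carbon with its hydrogen, and C1 carries the furan ring.

Now the pairing. N3 goes to the terminal carbon C5, and N4 goes to C1, the carbon with the furan ring. Both ends of the nitrogen chain bond to the alkyne, so a ring closes. The drawn product has a new five-membered ring and carries no formal charges. Going round it: N3, N2, N4, C1, C5, with the double bond between C1 and C5. N2 stays in the middle of the nitrogen chain and keeps its methyl group.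

The step drawn here, read from left to right, is a 1,3-dipolar cycloaddition of an azimine to an alkyne.

Conventions for everything below: energies are given in electronic energy at B3LYP-D3(BJ)/def2-SVP in the gas phase, unless something else is named, and a barrier is counted from the complex of the two partners. Also, by bond order is meant the Wiberg bond order in the IAO basis.

The pairs to watch are N3 with C5 and N4 with C1: at 24% of the stretch of the path in which the bonds change the electronic energy at B3LYP-D3(BJ)/def2-SVP in the gas phase is 12.2 kcal/mol above the complex of the two partners, with N3-C5 at 2.17 Å (bond order 0.24), N4-C1 at 2.52 Å (0.13).

Where does the transition state lie? The transition state lies at 36% of the stretch of the path in which the bonds change. Judged by how far the bond changes have come, the transition state is early.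

How high is that saddle point? In the calculation it stands at a barrier of 13.6 kcal/mol in electronic energy above the complex of the two partners at B3LYP-D3(BJ)/def2-SVP in the gas phase. Beside it goes a barrier of 16.9 kcal/mol in electronic energy above the complex of the two partners at ωB97M-V/def2-TZVP//B3LYP-D3(BJ)/def2-SVP in the gas phase.

Which of the two new bonds has come further at the transition state? N3-C5 is further along than N4-C1 at the transition state.

How many stages does the path have? The path has a single stage.

Do N3-C5 and N4-C1 change together or one after the other? Along the path N4-C1 lags behind N3-C5. Bond by bond, N3-C5 reaches half of its change at 44% of the stretch of the path in which the bonds change, and N4-C1 reaches half of its change at 67% of that stretch.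

Back to the same two pairs, N3 with C5 and N4 with C1: at 97% of the stretch of the path in which the bonds change the electronic energy at B3LYP-D3(BJ)/def2-SVP in the gas phase is 32.0 kcal/mol below the complex of the two partners, with N3-C5 at 1.41 Å (bond order 1.10), N4-C1 at 1.61 Å (0.91).

Note for later: at 97% of that stretch the path is not yet at its end: the energy there lies 15.4 kcal/mol above the minimum at the product end of the path. The calculation gives a reaction energy of -47.4 kcal/mol in electronic energy between the minima at the two ends of the path at B3LYP-D3(BJ)/def2-SVP in the gas phase.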